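`CC[C:3](=[O:9])/[CH:8]=[C:6](/C)[O:5][C:2](=O)c1ccccn1>>CC/[C:3]([O:9][C:2](=O)c1ccccn1)=[CH:8]/[C:6](C)=[O:5]`

`CC[C:3](=[O:9])/[CH:8]=[C:6](/C)[O:5][C:2](=O)C(F)(F)F>>CC/[C:3]([O:9][C:2](=O)C(F)(F)F)=[CH:8]/[C:6](C)=[O:5]`

As drawn, from left to right, either reaction is a 1,5-shift of an acyl group between the two oxygens of an enol ester of a 1,3-dicarbonyl compound.

The single change between the two structures is the group on C2: the 2-pyridyl member has a pyridine ring there, bonded to C2 through the ring carbon next to the ring nitrogen, and the trifluoromethyl member has a carbon bearing three fluorine atoms. Everything else in the two reactants is drawn alike. Each reactant has an ethyl group on C3, a ketone carbon doubly bonded to O9. C3 is joined to C8, and C8 is doubly bonded to C6, which carries a methyl group and O5. O5 is the enol oxygen, and it bears the acyl group through C2, the ester carbon, which has a doubly bonded oxygen of its own. In both members the O9-C2 bond forms and the O5-C2 bond breaks. C3-C8 rises to a double bond and C6-O5 rises to a double bond, while O9-C3 drops to a single bond and C8-C6 drops to a single bond. The changed group is bonded directly to a reacting atom: C2 is the carbon that gains a bond to O9 and loses its bond to O5. The product of each member is an enol ester, with the acyl group on O9, the enol oxygen at the ethyl end, and C6 as the ketone carbon at the methyl end.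

The numbers compared are electronic energies at B3LYP-D3(BJ)/def2-SVP; the two barriers have one kind of zero: the reactant at its lowest located minimum; one set of geometries, from the gas phase, serves both media; at 1.0 kcal/mol or less a gap counts as too close to call. In the gas phase the calculation gives 13.9 kcal/mol for the 2-pyridyl member and 8.7 kcal/mol for the trifluoromethyl member; the gap is 5.2 kcal/mol, and the lower barrier is the trifluoromethyl member's. The 2-pyridyl member comes to a barrier of 13.6 kcal/mol in a conductor-like polarizable continuum model of toluene, the trifluoromethyl member to one of 7.9 kcal/mol, a gap of 5.7 kcal/mol with the trifluoromethyl member as the lower. The barriers move by -0.3 kcal/mol for the 2-pyridyl member and by -0.8 kcal/mol for the trifluoromethyl member between the gas phase and the conductor-like model of toluene; taken as the trifluoromethyl member's barrier less the 2-pyridyl member's, the gap is -5.2 kcal/mol in the gas phase and -5.7 kcal/mol in the conductor-like model of toluene, a move of 0.5 kcal/mol. Taking the counted pairs of the class together, 311 pairs of 235 reactions, by size, the median move is 0.3 kcal/mol for a barrier and 0.2 kcal/mol for a gap, and eight gaps of ten move by 0.5 kcal/mol or less; the order that is called in the gas phase, in 175 pairs, stands in the conductor-like model of toluene in 158, is turned round in none and is too close to call in 17; the count holds this pair too. If a further pair of this class is in question, carry the gap over from the gas phase to the conductor-like model of toluene unchanged and allow 0.5 kcal/mol, which covers eight cases of ten; a barrier by itself moves by 0.3 kcal/mol in the median, more than a gap (0.2 kcal/mol) but less than twice as far; these numbers leave aside how near the continuum model comes to the truth. This pair's own move of the gap, 0.5 kcal/mol, lies within the 0.5 kcal/mol of eight in ten; the trifluoromethyl member has the lower barrier in the gas phase and in the conductor-like model of toluene alike: the order holds.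

How often such an estimate holds was counted on some computed cases of the class; for further cases it may hold less often.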